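In `N#C[C:8]1=[CH:2]C[CH:4]=[CH:1]1` a cyano group sits on C8, one of the two inner carbons of the diene unit that runs C2, C8, C1, C4 within a five-membered ring. In `[O:6]=[CH:9]C(F)(F)F` a trifluoromethyl group sits on the carbonyl carbon C9, which is doubly bonded to O6. The whole step is `N#C[C:8]1=[CH:2]C[CH:4]=[CH:1]1.FC(F)(F)[CH:9]=[O:6]>>N#C[C:8]1=[CH:1][C@H:4]2C[C@@H:2]1[O:6][C@H:9]2C(F)(F)F`.

Which bonds must change? C4-C9 forms and C2-O6 forms. C1-C8 rises to a double bond, while C4-C1, C8-C2 and C9-O6 each drop to a single bond. At the transition state the reacting atoms form a ring of six atoms, and the approach is endo.

How high a climb would one expect from the structures alone? The forecaster reasoned that the trifluoromethyl group makes the carbonyl an unusually willing partner. It reasoned that the cyano group leaves the diene poorer in electrons, which should work against the addition. The locked shape of the ring was expected to keep the cost of reaching the transition state low. A middling barrier was therefore expected. The forecaster thought the reaction should release energy, since two pi bonds are traded for two sigma bonds, and it reasoned that the bicyclic skeleton would take back part of the gain.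

An energy needs its convention: energies are given in electronic energy at ωB97M-V/def2-TZVP//B3LYP-D3(BJ)/def2-SVP in the gas phase, unless something else is named, and a barrier is counted from the separated molecules. For the saddle point the calculation finds a 13.1 kcal/mol barrier in electronic energy above the separated molecules at ωB97M-V/def2-TZVP//B3LYP-D3(BJ)/def2-SVP in the gas phase. The blind forecast of 16.0 kcal/mol for the barrier in electronic energy above the separated molecules at ωB97M-V/def2-TZVP//B3LYP-D3(BJ)/def2-SVP in the gas phase came out 2.9 kcal/mol too high. Across the step stands a reaction energy of -19.0 kcal/mol in electronic energy between the separate, relaxed molecules of the two sides at ωB97M-V/def2-TZVP//B3LYP-D3(BJ)/def2-SVP in the gas phase. On that quantity, the blind forecast of -19.0 kcal/mol for the reaction energy in electronic energy between the separate, relaxed molecules of the two sides at ωB97M-V/def2-TZVP//B3LYP-D3(BJ)/def2-SVP in the gas phase came out exactly right, which counts as a hit.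

From where else can the count start? The two partners form a complex, and from it the same saddle point shows a 17.5 kcal/mol barrier in electronic energy above the complex of the two partners at ωB97M-V/def2-TZVP//B3LYP-D3(BJ)/def2-SVP in the gas phase. At the level of the geometry, counted from the complex of the two partners the barrier in electronic energy at B3LYP-D3(BJ)/def2-SVP in the gas phase is 7.0 kcal/mol higher than counted from the separated molecules. The depth of the complex is no sharp number here: in a double-zeta basis close partners borrow each other's basis functions, and that lowers both the complex and the transition state by a few kcal/mol against the separated molecules.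

What do other levels make of the same geometries? Side by side, the barrier in electronic energy above the separated molecules in the gas phase, always with the saddle point and the minima on both sides as optimised at B3LYP-D3(BJ)/def2-SVP, comes to 8.9 kcal/mol at B3LYP-D3(BJ)/def2-SVP, 15.3 kcal/mol at B3LYP/6-31G(d), 14.2 kcal/mol at ωB97X-D/6-311+G(d,p), 16.0 kcal/mol at ωB97X-D/def2-TZVP and 13.1 kcal/mol at ωB97M-V/def2-TZVP. Against the geometry's own level, going from B3LYP-D3(BJ)/def2-SVP to ωB97X-D/def2-TZVP//B3LYP-D3(BJ)/def2-SVP, in electronic energy in the gas phase, raises the barrier, counted from the separated molecules, by 7.1 kcal/mol.

What does a surrounding medium do? For acetonitrile, going from the gas phase to the SMD (solvation model based on density) continuum model of acetonitrile at B3LYP-D3(BJ)/def2-SVP, in electronic energy, moves the barrier, counted from the separated molecules, by 0.7 kcal/mol, which counts as about the same. For toluene, going from the gas phase to the SMD (solvation model based on density) continuum model of toluene at B3LYP-D3(BJ)/def2-SVP, in electronic energy, moves the barrier, counted from the separated molecules, by 0.3 kcal/mol, which counts as about the same.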